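Exam question: for the reaction `CC(C)[C:7]#[N+:3][O-:6].C/[CH:9]=[CH:2]/Cl>>CC(C)[C:7]1=[N:3][O:6][C@@H:2](Cl)[C@@H:9]1C`, which bonds have to be made and broken, which ring do the reacting atoms form at the saddle point, and how high is the barrier?

Two bonds have to be made, C7-C9 and O6-C2. No bond has to be broken outright as drawn: C7-N3 drops from a triple to a double bond, and C9-C2 drops to a single bond. The nitrile oxide `CC(C)[C:7]#[N+:3][O-:6]` carries an isopropyl group on C7. C7 is triply bonded to N3, N3 bears a formal positive charge, and N3 is singly bonded to O6, which bears a formal negative charge. This gives a chain of three atoms with C7 and O6 as its two ends. The alkene `C/[CH:9]=[CH:2]/Cl` has a double bond between C9 and C2; C9 carries a methyl group, C2 carries chlorine, each holds one hydrogen, and the two substituents stand trans across that bond as drawn. The two ends of the chain bond to the two ends of the alkene: C7 to C9, the carbon with the methyl group, and O6 to C2, the carbon with the chlorine.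

At the saddle point the reacting atoms C7, N3, O6, C2 and C9 form a ring of five atoms. The product `CC(C)[C:7]1=[N:3][O:6][C@@H:2](Cl)[C@@H:9]1C` is a ring as drawn, running from C7 through N3, O6, C2 and C9 back to C7, with five atoms in it. C7 still carries the isopropyl group and is double-bonded to N3, O6 is singly bonded to both N3 and C2, and the formal charges on N3 and O6 are gone. C2 still carries the chlorine, C9 still carries the methyl group, and both are stereocentres in the product as drawn.

What remains is the height of the barrier at that saddle point. Each number in a solvent rests on single points at the gas-phase geometries, in electronic energy at B3LYP-D3(BJ)/def2-SVP, and is set against the gas phase; the barrier is counted from the complex of the two partners; up to 0.5 kcal/mol counts as about the same. The calculation finds a barrier of 18.7 kcal/mol in the gas phase. In the conductor-like model acetonitrile lowers the barrier by 0.6 kcal/mol and toluene lowers it by 0.3 kcal/mol: the second counts as about the same as in the gas phase. In SMD acetonitrile lowers the barrier by 0.5 kcal/mol and toluene raises it by 0.3 kcal/mol: both count as about the same as in the gas phase. For toluene SMD leaves the barrier 0.6 kcal/mol above the conductor-like model's, the larger of the two gaps between the models. The charges are IAO charges. The labelled atoms are C7, N3 and O6 of the nitrile oxide with C9 and C2 of the alkene, the five atoms at which C7-C9 and O6-C2 form, C7-N3 drops from a triple to a double bond and C9-C2 drops to a single bond. At the transition state the labelled atoms bear 0.18 e less charge, signs aside, than at the reactant end of the path. Of every 100 steps computed alike whose labelled atoms bear over 0.10 e less charge, signs aside, at the transition state, acetonitrile in the conductor-like model lowers the barrier in 31, leaves it about the same in 35 and raises it in 34: this step is one of the 31 with the lower barrier; in SMD acetonitrile leaves this step's barrier about the same.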